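`CC(C)[C@:4]1(C)[O:1][O:5][O:3][CH2:7]1`

Take C4-C7 and O1-O5: these are the two bonds that have to break in `CC(C)[C@:4]1(C)[O:1][O:5][O:3][CH2:7]1>>[O+:3]([O-:5])=[CH2:7].CC(C)[C:4](C)=[O:1]`. The step drawn here, read from left to right, is a cycloreversion of a primary ozonide to a carbonyl oxide and a carbonyl compound. What are you looking at on the left? A ring of five atoms running C4, O1, O5, O3, C7, with three oxygens in a chain between the two carbons. C7 is a methylene carbon. C4 is a stereocentre and bears a methyl and an isopropyl group. What comes away? Two molecules: C7 with O3 and O5, and C4 with O1. What is new in them? C7-O3 rises to a double bond, O3 carries a positive charge, and O5 a negative one. O1-C4 rises to a double bond, and C4 is now the carbonyl carbon of a ketone. Both barriers are electronic energies in the gas phase, counted from the reactant at its lowest located minimum, on geometries from B3LYP-D3(BJ)/def2-SVP. At B3LYP-D3(BJ)/def2-SVP this step's barrier is 18.8 kcal/mol, at B3LYP-D3(BJ)/def2-TZVP 19.1 kcal/mol: a move by +0.3 kcal/mol. Its class, 31 steps computed alike, has a median of +0.5 kcal/mol for that change, with eight of ten from -0.2 kcal/mol to +1.3 kcal/mol: this step lies inside that span. The class's median move is small, +0.5 kcal/mol, so it is the allowance that counts; for a next step computed alike expect the barrier at B3LYP-D3(BJ)/def2-TZVP within 0.8 kcal/mol of its barrier at B3LYP-D3(BJ)/def2-SVP plus the class's median: it held in eight of ten or more of these steps. With nothing added this step's barriers at B3LYP-D3(BJ)/def2-SVP and at B3LYP-D3(BJ)/def2-TZVP lie 0.3 kcal/mol apart; adding the median gives 19.3 kcal/mol and leaves 0.2 kcal/mol: within the allowance. This step is itself among the 31 steps counted.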